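`CC(C)C[CH:7]=[CH2:3].FC(F)(F)[C:9](=[O:5])[O:6][OH:4]>>CC(C)C[C@H:7]1[CH2:3][O:4]1.FC(F)(F)[C:9]([OH:5])=[O:6]`

`CC(C)C[CH:7]=[CH2:3].C[C:9](=[O:5])[O:6][OH:4]>>CC(C)C[C@H:7]1[CH2:3][O:4]1.C[C:9]([OH:5])=[O:6]`

Each of the two reactions drawn here, read from left to right, is an epoxidation of an alkene by a peracid (the Prilezhaev reaction).

A single change separates the trifluoromethyl member from the methyl member: the group on C9 of the peracid, which has three fluorines on its carbon in the former and three hydrogens in the latter. The alkene is the same in both members, a terminal alkene with C3 as its methylene end and C7 as the inner carbon, which carries an isobutyl group. In each peracid, C9 is double-bonded to O5 and single-bonded to O6, and the chain runs on from O6 through O4 to H4. In both reactions, O4 passes from the peracid to the alkene: C3-O4 and C7-O4 form, and O4-O6 breaks. H4 passes from O4 to O5, so O4-H4 breaks and H4-O5 forms. C3-C7 drops to a single bond, as does C9-O5, and O6-C9 rises to a double bond. The varied group sits on C9, which stays bonded to both O5 and O6 and neither gains nor loses a neighbour; O5 and O6 each take part in a bond that forms or breaks. The products are an epoxide, a three-membered ring of C3, C7 and O4 with the isobutyl group on C7, and a carboxylic acid with the former H4 on O5: trifluoroacetic acid from the trifluoromethyl member, acetic acid from the methyl member.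

Gaps of 1.0 kcal/mol or less are left uncalled; the barriers are told in electronic energy, in the gas phase; both levels are asked on one set of geometries, optimised at B3LYP-D3(BJ)/def2-SVP; for either member a barrier is the height above the separated molecules. The trifluoromethyl member's barrier stands at 20.3 kcal/mol and the methyl member's at 27.8 kcal/mol at M06-2X/def2-TZVP: the trifluoromethyl member has the lower one, by 7.5 kcal/mol. At ωB97M-V/def2-TZVP the calculation gives 16.5 kcal/mol for the trifluoromethyl member and 23.8 kcal/mol for the methyl member; the trifluoromethyl member's is the lower by 7.3 kcal/mol. Set against M06-2X/def2-TZVP, ωB97M-V/def2-TZVP moves the trifluoromethyl member's barrier by -3.8 kcal/mol and the methyl member's by -4.0 kcal/mol; taken as the methyl member's barrier less the trifluoromethyl member's, the gap is +7.5 kcal/mol at M06-2X/def2-TZVP and +7.3 kcal/mol at ωB97M-V/def2-TZVP, a move of 0.2 kcal/mol. For the 570 pairs counted in this class, which 412 reactions make up, the median size of a barrier's move is 4.1 kcal/mol, that of a gap's move 0.2 kcal/mol; 0.5 kcal/mol or less holds for eight of ten gaps; of the 443 pairs whose gap is called at M06-2X/def2-TZVP, the order is kept at ωB97M-V/def2-TZVP by 422, turned round by none and too close to call for 21; the count holds this pair too. If a further pair of this class is in question, the gap at ωB97M-V/def2-TZVP is estimated as the gap at M06-2X/def2-TZVP, plus or minus 0.5 kcal/mol in eight cases of ten; the barriers themselves move at least twice as far: 4.1 kcal/mol in the median against 0.2 kcal/mol; what is counted is how the change of level carries through a pair, not the error of either level. Here the gap moves by 0.2 kcal/mol and so lies within the 0.5 kcal/mol that eight of ten keep; and the order stands: the lower barrier is the trifluoromethyl member's at M06-2X/def2-TZVP and at ωB97M-V/def2-TZVP.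

How often such an estimate holds was counted on some computed cases of the class; for further cases it may hold less often.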